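At the reactant end of the path, before any bond has started to change, a single neutral molecule carries all the atoms of the step. Drawn with labels on the reacting atoms, the reaction is `CO[B:8](OC)[CH2:2][C:7](C(C)(C)C)=[O:1]>>CO[B:8](OC)[O:1][C:7](C(C)(C)C)=[CH2:2]`. As drawn, from left to right, this step is a 1,3-shift of boron from carbon to oxygen in an alpha-boryl ketone. In the reactant, B8 carries two methoxy groups and is bonded to the methylene carbon C2. C2 bears two hydrogens and links B8 to the carbonyl carbon C7. C7 is doubly bonded to O1 and carries a tert-butyl group as its third substituent. The four reacting atoms thus form an open chain, B8, C2, C7, O1, with boron at one end and the carbonyl oxygen at the other. As drawn, these two end atoms share no bond in the reactant.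

Four bonds change between the two drawn structures. The new bond B8-O1 forms between the ends of the chain. B8-C2 breaks. C2-C7 rises to a double bond. C7-O1 drops to a single bond. Counting neighbours gives the same account atom by atom: B8 has three neighbours on each side of the reaction, and C7 also has three on each side. C2 goes from four neighbours to three, and O1 goes from one neighbour to two.

In the product, B8 carries three oxygens: those of the two methoxy groups and O1. O1 links B8 to C7. C7 still bears the tert-butyl group and is doubly bonded to C2, now a methylene end with the same two hydrogens. The methoxy groups on B8 and the tert-butyl group on C7 appear unchanged on both sides, and no hydrogen changes its place. Reactant and product are isomers, and the carbon chain from the tert-butyl group through C7 to C2 stays joined throughout, while boron moves from C2 to O1.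

Counted from the minimum at the reactant end of the path, the energies are electronic, at B3LYP-D3(BJ)/def2-SVP in the gas phase; how far a bond has come is measured by the share made of its change in Wiberg bond order from end to end of the path. This step's barrier is 28.3 kcal/mol and its reaction energy -10.3 kcal/mol. The saddle point has B8-O1 at 1.59 Å (bond order 0.64) and B8-C2 at 1.87 Å (bond order 0.52). There the two forming and breaking bonds have come 52% of their way on the mean; in its class, 32 steps computed alike, the median is 52% and eight of ten lie between 50% and 54%: this step lies inside that span. These steps split at their median reaction energy, -14.0 kcal/mol: the more downhill half has its saddle points at a median of 51%, the other half at 52%: within a point of each other: in this class the two halves do not part; this step is of the less downhill half. Three classes computed alike, in the order of their median reaction energies, each with that median and with the median of how far the bonds have come at its saddle points: an epoxidation of an alkene by a peracid (the Prilezhaev reaction), 176 steps: -53.6 kcal/mol, 27%; this step's class, 32 steps: -14.0 kcal/mol, 52%; a [1,5]-sigmatropic hydrogen shift, 528 steps: -3.2 kcal/mol, 49%. Eight of ten or more of the steps of this step's class keep within 2 points of its median; allow for as much on a next step of the class.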